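`C1OCCN(C(=O)c2c([c:2]c(O)c(C(C)C)c2)OC[CH:8]=[CH2:1])C1`

We begin with the bonds C8-C2 and C1-C8, and here is the step they belong to: `C1OCCN(C(=O)c2c([c:2]c(O)c(C(C)C)c2)OC[CH:8]=[CH2:1])C1>>C(C)(c1cc(C(=O)N2CCOCC2)c2OC[C@@H:8]([CH2:1])[c:2]2c1O)C`. C8-C2 forms, between the ring carbon C2, which carries the radical, and the alkene carbon C8. C1-C8 falls to a single bond, and the terminal carbon C1 carries the radical in the product. As drawn, the step is a five-membered ring closure by an aryl radical on an allyl group.

What sits around these atoms? One ring neighbour of C2 bears the ether oxygen, and that oxygen reaches C8 through one methylene group. The other ring neighbour of C2 bears a hydroxyl group, and the ring carbon beyond it bears an isopropyl group. The amide carbonyl with its morpholine ring stands on the ring carbon beside the one bearing the ether oxygen.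

Now we have two questions for the transition state. How close are C2 and C8 there? And does C1-C8 look like the double bond on the left of the board or the single bond on the right? The optimised structure shows C8-C2 measuring 2.32 Å at the transition state, beside C1-C8 of length 1.34 Å at the saddle. On the left of the board we read C1-C8 measuring 1.32 Å in the path's first minimum. On the right we read C1-C8 measuring 1.48 Å at the product end of the path and C8-C2 measuring 1.51 Å at the path's product end.

Next come the energies. For these, barriers count from the starting minimum, as gas-phase free energy (1 atm, 298 K, Grimme's treatment of low modes). A neural network potential named OrbMol v2 yielded both energies and geometries. How high is the barrier to closing this ring? The computation finds a 2.0 kcal/mol barrier. And what energy change belongs to the whole step? We write down a -34.6 kcal/mol reaction energy, between the two end minima. One starting conformer lies behind the barrier. The potential imitates ωB97M-V with def2-TZVPD.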